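Read the groups at the reacting atoms straight off the drawing: `C1CC1[NH2+:9][BH3-:5].C/[N:6]=[CH:2]/C1CC1>>C1CC1[NH:9][BH2:5].C[NH:6][CH2:2]C1CC1`. As drawn, from left to right, this step is a transfer of two hydrogens from an amine borane to an imine. What sits on the amine borane? N9 carries a cyclopropyl group, H9 and one further hydrogen, and it is bonded to B5, which carries H5 and two further hydrogens. You will see the formal plus charge on N9 and the formal minus charge on B5. And on the imine? C2 carries a cyclopropyl group and one hydrogen, N6 carries a methyl group, and a double bond joins C2 and N6. Now, which bonds change? H9 passes from N9 to N6: H9-N9 breaks and H9-N6 forms. H5 passes from B5 to C2: B5-H5 breaks and H5-C2 forms. C2-N6 drops to a single bond. What do you have on the right? One product has B5 bonded to N9 with no formal charges, two hydrogens on B5 and one on N9. The other is an amine, with the former H9 on N6 and with C2 as a methylene carbon. The level is B3LYP-D3(BJ)/def2-SVP throughout, and the kind of energy is electronic; a barrier is counted from the separated molecules; the geometries are those optimised in the gas phase, and a solvent model enters by single-point energies on them. This step's barrier stands at 7.0 kcal/mol in the gas phase and at 10.4 kcal/mol in a conductor-like polarizable continuum model of toluene, a shift of +3.4 kcal/mol with the change of medium. Looking at all 117 counted steps of this class, the same change of medium shifts the barrier by +5.2 kcal/mol in the median, and by +3.7 kcal/mol to +6.1 kcal/mol in eight of ten; this step, itself counted, lies below that span. Should a further step of the class come up, to get the barrier in the conductor-like model of toluene, add 5.2 kcal/mol to the one in the gas phase; the margin on that is 1.5 kcal/mol, the farthest that the span runs from its median; the margin is as wide as the shift scatters in the class and says nothing of a model's accuracy. With this step's own numbers the rule reads 7.0 kcal/mol plus 5.2 kcal/mol, or 12.2 kcal/mol; the barrier computed in the conductor-like model of toluene is 10.4 kcal/mol, so that 1.8 kcal/mol lies between the two, outside the margin; with nothing added the gap would be 3.4 kcal/mol. On the same geometries the more reliable ωB97M-V/def2-TZVP gives this step a gas-phase barrier of 14.2 kcal/mol.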